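A: On seeing these structures, the forecaster's opening thought went to the tertiary nitrogen: `C1N(CC[N:7](CC=C)C1)c1cc2n3[C@H](C)Sc3c(c(=O)c2cc1F)C(=O)O.Fc1ccc([CH2:1][Br:5])cc1>>OC(=O)c1c2S[C@@H](C)n2c2cc(N3CC[N+:7]([CH2:1]c4ccc(cc4)F)(CC3)CC=C)c(cc2c1=O)F.[Br-:5]`. As drawn, the step is a substitution of halide by a tertiary amine. The forecaster reasoned that N7 would attack C1 from behind and expel bromide.

B: Would the other piperazine nitrogen interfere?

A: The forecaster expected that nitrogen to stay out of the attack, since its conjugation with the quinolone ring should keep it from competing.

B: What did it expect of the energy?

A: The forecaster reasoned that two neutral partners would become a charge-separated pair. It expected only the mutual attraction of the ions to stabilise that separation, so the step should be hard.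

B: Did the nucleophile offer any help, in its view?

A: The forecaster judged the aliphatic amine nitrogen N7 to be a fairly good nucleophile. It expected the ring and allyl substituents to raise the barrier relative to a smaller amine.

B: And on the carbon side?

A: The forecaster thought the benzylic position would help at C1, because the ring should overlap with the partly vacant carbon orbital. It expected bromide to be a good leaving group. The forecaster assumed that the partners would be assembled, with little entropy cost left to pay.

B: What of the two bonds at the saddle point?

A: It expected C1-Br5 to be stretched from its normal length, because charge would have to build up on the departing bromide. The forecaster reasoned that benzylic stabilisation would keep N7-C1 longer than the final bond.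

B: Now the calculation. What stands behind its numbers?

A: The neural network potential OrbMol v2 gave energies and coordinates. A note before the energies: values are gas-phase free energy (298 K and 1 atm, Grimme's treatment of low modes), counted from the two partners' complex, if nothing else is said.

B: How high is the step, then?

A: This step carries a 28.6 kcal/mol barrier. The blind guess of 20.0 kcal/mol for the barrier lies 8.6 kcal/mol under the calculated value. The path was followed from a single starting conformer.

B: Now the two bonds that change.

A: For these, Wiberg bond orders and charges stem from GFN2-xTB. The saddle point has an N7-C1 bond order of 0.37 in the transition state and a C1-Br5 bond order of 0.44.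

B: Take N7-C1 in distances.

A: The product has N7-C1 of length 1.53 Å at the product end of the path, and the optimised saddle point has N7-C1 of length 1.97 Å at the saddle point. The guess of 2.10 Å for N7-C1 is 0.13 Å longer than the calculated value.

B: C1-Br5 next.

A: The reactant has C1-Br5 of length 1.96 Å in the path's first minimum, and the saddle point has C1-Br5 of length 2.59 Å at the saddle point. The guess of 2.50 Å for C1-Br5 is 0.09 Å shorter than the calculated value. The potential aims to copy ωB97M-V in def2-TZVPD.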